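`C[C:5](N)([C:3](=O)O)[CH2:8][O:10]N>>C[C:5](N)([O:10]N)[CH2:8][C:3](=O)O` and `C[C:7]1(N)CC(N)[CH:12]1[OH:4]>>C[CH:7](N)CC(N)[CH:12]=[O:4]` are the first reaction and the second reaction of the case discussed here. They share no molecule, and each turns one molecule into one isomer of itself.

The first reaction starts from `C[C:5](N)([C:3](=O)O)[CH2:8][O:10]N`. Its central carbon C5 carries four different groups: a methyl group, an amino group, the carboxylic acid group through C3, and the methylene carbon C8. C8 in turn holds O10, the oxygen of an aminooxy group, whose nitrogen ends the chain. Four bonds change. C5-C3 breaks and C8-O10 breaks; C8-C3 forms and C5-O10 forms. Read off the drawing, the acid group and the aminooxy group change places between two neighbouring carbons: the acid carbon moves from C5 to C8, the oxygen from C8 to C5. The reacting atoms C5, C3, C8 and O10 form a ring of four atoms at the transition state. The product `C[C:5](N)([O:10]N)[CH2:8][C:3](=O)O` keeps the methyl and amino groups on C5, which now also binds O10; the acid group is now joined to C5 through the methylene C8. No bond to hydrogen is among the changes, and every functional group of the reactant is found again in the product, the acid and aminooxy groups each at a new place. How high does the saddle point stand above this reactant?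

All barriers here stand at ωB97M-V/def2-TZVP on geometries from B3LYP-D3(BJ)/def2-SVP in the gas phase; each barrier is counted from the minimum at the reactant end of the path. Temperature 298.15 K; zero-point and thermal terms from the frequencies at B3LYP-D3(BJ)/def2-SVP. From electronic energy to free energy, the first reaction's barrier in kcal/mol reads 80.5, 76.6 (zero-point energy added), 77.2 (enthalpy), 76.2 (free energy, harmonic, 1 atm), 75.9 (free energy, low modes after Grimme, 1 M).

The second reaction starts from `C[C:7]1(N)CC(N)[CH:12]1[OH:4]`. The molecule is a ring of four carbons. C7 bears a methyl and an amino group; next in the ring come a methylene, a carbon with a second amino group, and C12, which carries the hydroxyl oxygen O4 with its hydrogen H4 and is itself bonded to C7. O4-H4 breaks and C7-C12 breaks; C7-H4 forms; C12-O4 rises to a double bond. The hydroxyl hydrogen passes to the ring carbon from which C12 is cut, and the carbocycle opens. H4, O4, C12 and C7 are the reacting atoms, and they form a ring of four atoms at the transition state. The product `C[CH:7](N)CC(N)[CH:12]=[O:4]` is an open chain: an aldehyde group made of C12 and O4 at one end, then the carbon with its amino group, then the methylene, then C7, which now holds the former H4 beside its methyl and amino groups. New at the end are a carbonyl group and a carbon-hydrogen bond; gone are the hydroxyl group and the carbocycle.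

From electronic energy to free energy, the second reaction's barrier in kcal/mol reads 76.2, 72.3 (zero-point energy added), 72.4 (enthalpy), 72.1 (free energy, harmonic, 1 atm), 72.1 (free energy, low modes after Grimme, 1 M).

Read off the drawings, the two have several things in common. In each, a carbon that bears a methyl and an amino group gives up a bond to a neighbouring carbon and takes up a new bond in its place; in each, four reacting atoms make up the ring at the transition state; in each, the atoms of the reactant are all found again in a single product. The drawings also show where the two are unlike. The first reaction exchanges two groups, one bound through carbon and one through oxygen, and leaves an open chain an open chain. The second reaction moves a hydrogen, opens a carbocycle and turns an alcohol into an aldehyde. The functional groups differ too: an acid and an aminooxy group in one, a hydroxyl and a second amino group in the other.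

For the classification used in what follows, in the second reaction a hydrogen is among the atoms whose bonds form or break, in the first reaction none is; both start from one molecule and end as one. What does the zero-point energy do to each barrier? In the calculation, adding zero-point energy moves the first reaction's barrier by -3.9 kcal/mol and the second's by -3.9 kcal/mol: about the same step in both. The next step to ask about is the one that brings in the free energy: going from enthalpy to free energy (harmonic, 1 atm) moves the first reaction's barrier by -1.0 kcal/mol and the second's by -0.3 kcal/mol: about the same step in both. How do the two zero-point steps stand among other computed reactions of their own classes? Set against its class, the first reaction's zero-point step, -3.9 kcal/mol, lies below the first tenth of the 4,051 computed reactions from one molecule with no hydrogen among the atoms whose bonds form or break: median -1.8 kcal/mol, first and last tenth -3.3 kcal/mol and -0.8 kcal/mol. For the other class, -3.9 kcal/mol is the second reaction's zero-point step; the 2,900 computed reactions from one molecule with a hydrogen among the atoms whose bonds form or break have a median of -3.7 kcal/mol, with the first tenth at -5.5 kcal/mol and the last at -2.6 kcal/mol: it lies between the two tenths. A move of the standard state from 1 atm to 1 M changes neither free-energy barrier: one species goes in and one saddle point comes out in each reaction. As for the gap between the two barriers, the first reaction's barrier less the second's is +4.3 kcal/mol in electronic energy and +3.8 kcal/mol in free energy (low modes after Grimme, 1 M): the gap moves by less than 1.0 kcal/mol. Among computed pairs, this pair's two zero-point steps are about the same; in 81 of 100 pairs of this kind the zero-point step is the lower where a hydrogen is among the atoms whose bonds form or break.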